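`C/[N:9]=[N+:3](\C)[N-:4]C.N#CC[CH:6]=[CH2:2]>>C[N:9]1[N:3](C)[N:4](C)[C@@H:6](CC#N)[CH2:2]1`

`C/[N:9]=[N+:3](\C)[N-:4]C.O=[N+]([O-])[CH:6]=[CH2:2]>>C[N:9]1[N:3](C)[N:4](C)[C@@H:6]([N+](=O)[O-])[CH2:2]1`

The two reactions drawn here belong to one class: read from left to right, each is a 1,3-dipolar cycloaddition of an azimine to an alkene.

What stays the same in both reactions is the azimine and the way it joins the alkene. The azimine is an open chain of three nitrogens, N9, N3 and N4, each carrying one methyl group. As drawn, N9-N3 is a double bond, N3 bears the positive formal charge and N4 the negative one. The alkene has a methylene end, C2, and a second carbon, C6, which carries one hydrogen and the varied group. In the cyanomethyl member and the nitro member alike, two bonds form, N9-C2 and N4-C6. N9-N3 drops to a single bond, C2-C6 drops to a single bond, and no bond is drawn as breaking.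

The one group that is changed stands on C6, an atom that acquires a new bond. In the cyanomethyl member, C6 is attached to a methylene carbon bearing a cyano group. In the nitro member, the nitrogen of the nitro group is bonded directly to C6. C2 bears no substituent in either. Each product is a saturated ring of five atoms, with the three methylated nitrogens in a row, then C6 and C2, and no formal charge remains on N3 or N4.

The two barriers have the same kind of zero: the separated molecules; every barrier below is computed at B3LYP-D3(BJ)/def2-SVP in the gas phase; which barrier is the lower is said only for gaps over 1.0 kcal/mol; no structure is optimised anew for the other kind of energy: geometries and harmonic frequencies are those of B3LYP-D3(BJ)/def2-SVP; 298.15 K and 1 atm, ideal gas, are the conditions of the free energies; at the saddle point the two molecules move as one: of two molecules' translation and rotation only one molecule's is left, and the free energy counts that loss where the electronic energy does not.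

For the cyanomethyl member the barrier in electronic energy is 12.1 kcal/mol, for the nitro member it is 2.4 kcal/mol; the nitro member's is the lower by 9.7 kcal/mol.

In free energy one finds a barrier of 27.1 kcal/mol for the cyanomethyl member and of 17.1 kcal/mol for the nitro member; the nitro member's is the lower by 10.0 kcal/mol.

The barriers move by +15.0 kcal/mol for the cyanomethyl member and by +14.7 kcal/mol for the nitro member between electronic energy and free energy; the gap, the nitro member's barrier less the cyanomethyl member's, goes from -9.7 kcal/mol to -10.0 kcal/mol: a move of 0.3 kcal/mol.

For the 192 pairs counted in this class, which 165 reactions make up, by size, the median move is 15.6 kcal/mol for a barrier and 0.5 kcal/mol for a gap, and eight gaps of ten move by 0.9 kcal/mol or less; among the 120 pairs with a called gap in electronic energy the order is the same in free energy for 101, the other way round for none and too close to call for 19; this pair is one of those counted.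

With a further pair of the class in view, the gap in free energy is usually found within 0.9 kcal/mol of the gap in electronic energy; against a gap's 0.5 kcal/mol, a barrier's own median move is 15.6 kcal/mol: twice as much or more; the 0.9 kcal/mol comes from the spread of the gaps' moves and says nothing of the error of the harmonic treatment.

The gap of this pair moves by 0.3 kcal/mol, which lies within the 0.9 kcal/mol that covers eight cases of ten; and the order stands: the lower barrier is the nitro member's in electronic energy and in free energy.

How often such an estimate holds was counted on some computed cases of the class; for further cases it may hold less often.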